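Two bonds have to be made in `COC[N:5]=[N+:8]=[N-:1].CS(=O)(=O)[C:7](C)=[CH2:6]>>COC[N:5]1[N:8]=[N:1][C@@:7](C)(S(C)(=O)=O)[CH2:6]1`: N5-C6 and N1-C7. The step drawn here, read from left to right, is a 1,3-dipolar cycloaddition of an azide to an alkene. The azide `COC[N:5]=[N+:8]=[N-:1]` is methoxymethyl azide: its three nitrogens are linked in the sequence N5, N8, N1, the methoxymethyl group stands on N5, and as drawn N8 bears a formal positive charge and the terminal N1 a formal negative one. The alkene `[CH2:6]=[C:7](C)S(C)(=O)=O` has a methylene end, C6, doubly bonded to C7, and C7 bears a methyl group and a methylsulfonyl group, attached through its sulfur. N5-C6 forms between the substituted nitrogen of the azide and the methylene end, and N1-C7 forms between the terminal nitrogen and the substituted alkene carbon. N5-N8 drops to a single bond, C6-C7 drops to a single bond, and no drawn bond breaks. The product `COC[N:5]1[CH2:6][C@:7](C)(S(C)(=O)=O)[N:1]=[N:8]1` has a five-membered ring of N5, N8, N1, C7 and C6, with a double bond between N8 and N1 and no formal charges. Its C7 carries four different groups: N1, C6, the methyl group and the methylsulfonyl group, in the one configuration drawn. A barrier is counted from the separated molecules; the geometries are those optimised in the gas phase, and a solvent model enters by single-point energies on them; one level serves throughout, B3LYP-D3(BJ)/def2-SVP, and the energies are electronic. From a conductor-like polarizable continuum model of acetonitrile to the SMD (solvation model based on density) continuum model of acetonitrile this step's barrier goes from 10.8 kcal/mol to 9.1 kcal/mol: the change of model shifts the barrier by -1.7 kcal/mol. Among the steps counted for the class, 647 in all, the barrier shifts by a median of -1.4 kcal/mol, in eight of ten steps by -1.7 kcal/mol to -1.0 kcal/mol; this step, itself counted, lies at the lower edge of that span. Where a further step of this class comes in, the barrier in the SMD model of acetonitrile is estimated as the one in the conductor-like model of acetonitrile less 1.4 kcal/mol, in most cases within 0.4 kcal/mol, the farthest that the span runs from its median; the margin tells how well the one model's barrier can stand in for the other's, nothing on either model's accuracy. Carried out on this step, the rule gives 10.8 kcal/mol less 1.4 kcal/mol, that is 9.4 kcal/mol; the barrier computed in the SMD model of acetonitrile is 9.1 kcal/mol; the gap, 0.3 kcal/mol, lies inside the margin; without the 1.4 kcal/mol of the rule the gap is 1.7 kcal/mol.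

How often such an estimate holds was counted on some computed cases of the class; for further cases it may hold less often.

On the same geometries the more reliable ωB97M-V/def2-TZVP puts this step's gas-phase barrier 8.4 kcal/mol higher than B3LYP-D3(BJ)/def2-SVP does.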